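Student: How high is the barrier when these two molecules join, and what does the transition state look like?

Tutor: Let me start where a forecaster started who saw only the drawn structures. The forecaster thought at once of a cycloaddition in which both new bonds would close in one step. Before its reasoning, the names: partner A is `Br[c:9]1[cH:5][cH:2][cH:4]o1`, which bears C2, C4, C5 and C9, and partner B is `N#C/[CH:6]=[CH:1]/Cl`, which bears C1 and C6. In the drawing, C9 carries the bromine and sits next to the ring oxygen, and C4 is the carbon on the other side of that oxygen. In the open-chain molecule C6 carries the cyano group and C1 the chlorine. C9-C1 forms and C4-C6 forms, and the product is `N#C[C@H]1[C@@H]2C=C[C@@](Br)(O2)[C@@H]1Cl`.

On the barrier, the forecaster reasoned that the cyano group would make the alkene a willing partner. It thought that the chlorine would add nothing much to that, and that the bromine should take a bit away from the ring's readiness to react. The forecaster judged the five-membered ring to be a reluctant partner, since it would give up its cyclic stabilisation. It also expected a further cost in free energy from bringing two molecules into one.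

On the lengths, the forecaster argued that the cyano group would polarise the alkene, so that C1 should be its electrophilic end. It pictured C9 as the nucleophilic end of the ring (probably a mistake, since in such a furan that end is normally the unsubstituted carbon next to the oxygen, here C4). From this it expected C9-C1 to be the tighter contact at the saddle point and C4-C6 to be the wider one. As for the position along the path, the forecaster guessed a central transition state.

Now to the optimised structure, whose reacting atoms form a ring of six, in the exo arrangement. The saddle point has C9-C1 at 2.02 Å at the transition state. The forecast of 2.12 Å for C9-C1 came out 0.10 Å too long, which counts as a hit. The other contact appears as C4-C6 at 2.24 Å. For this second distance, the forecast of 2.30 Å for C4-C6 came out 0.06 Å too long, which counts as a hit.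

How far have the bonds come? A word on terms is needed: by bond order is meant the Wiberg bond order in the IAO basis, by charge the IAO charge, at B3LYP-D3(BJ)/def2-SVP. Counted that way, C9-C1 has covered 51% of the way to its product bond order at the transition state, and C4-C6 has covered 39% of the way to its product bond order. The calculation also finds that the two forming bonds have made 45% of their change in bond order on average. Regarding the position on the path, the blind forecast that the transition state would be central holds: this is a central transition state.

What moves between the two molecules? At the saddle point partner A has given up 0.19 e of charge at the transition state, and partner B has taken up 0.19 e of charge at the transition state.

That leaves your question about the height. The convention comes before any energy: what follows is free energy (low modes after Grimme, 1 atm) at ωB97M-V/def2-TZVP on geometries from B3LYP-D3(BJ)/def2-SVP in the gas phase wherever nothing else is named, with each barrier counted from the separated molecules. A look at where the electronic cost lies is useful: the 21.8 kcal/mol of electronic energy to distort partner A, the 16.8 kcal/mol of electronic energy to distort partner B and the electronic interaction energy of -21.6 kcal/mol between them add up to the barrier of 17.0 kcal/mol in electronic energy above the separated molecules at B3LYP-D3(BJ)/def2-SVP in the gas phase. The quantity you asked about is a 34.9 kcal/mol barrier in free energy (low modes after Grimme, 1 atm) above the separated molecules at ωB97M-V/def2-TZVP//B3LYP-D3(BJ)/def2-SVP in the gas phase. The blind forecast of 26.0 kcal/mol for the barrier in free energy (low modes after Grimme, 1 atm) above the separated molecules at ωB97M-V/def2-TZVP//B3LYP-D3(BJ)/def2-SVP in the gas phase came out 8.9 kcal/mol too low.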